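Which bonds change in `C[C:3]1=[CH:2][CH2:4][C:9](=[O:8])[C@@H:6]1C>>C/[C:3]([CH:2]=[CH2:4])=[CH:6]/C.[C-:9]#[O+:8]`: do C4-C9 and C6-C9 both have to break, and what forms?

The step drawn here, read from left to right, is a cheletropic loss of carbon monoxide from a cyclic ketone to a diene.

Yes, C4-C9 and C6-C9 both break, and C9 leaves the ring with O8. No bond forms between atoms that were apart in the reactant: the new double bonds arise between atoms already joined. C4-C2 rises to a double bond, C3-C6 rises to a double bond, and C2-C3 drops to a single bond. C9-O8, a double bond in the ketone, rises to a triple bond.

The reactant is a ketone with a five-membered ring, and that ring holds one double bond. The product side has two molecules: an open-chain diene and carbon monoxide, which is drawn with a formal minus charge on C9 and a formal plus charge on O8. C6 carries a methyl group and one hydrogen, and it is a stereocentre as drawn. C3 carries a methyl group. C4 carries two hydrogens and becomes the methylene end of the diene. In the diene, the methyl groups on C3 and C6 are drawn on opposite sides of C3-C6.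

The two reaction energies told here are taken between the separate, relaxed molecules of the two sides, as the product side's energy less the reactant side's; throughout this class one molecule becomes two; geometries, harmonic frequencies and energies are all computed at B3LYP-D3(BJ)/def2-SVP in the gas phase. A correction of -4.0 kcal/mol leads from this step's reaction energy of 29.9 kcal/mol in electronic energy to 25.9 kcal/mol with zero-point energy. The correction is a change in zero-point energy, the energy that every vibration keeps even at absolute zero: one molecule ends as two, so some vibrations have turned into free motion, and the product side holds less zero-point energy. Whatever the class, over 8,144 computed steps in which one molecule becomes two, the largest with 24 non-hydrogen atoms, the corrections have their median at -3.8 kcal/mol; -5.0 kcal/mol to -2.4 kcal/mol holds four in five; for a step whose class is not counted, that gives: electronic reaction energy less 3.8 kcal/mol, margin 1.4 kcal/mol. Narrowed to this class (454 counted steps) the median correction is -4.1 kcal/mol and four in five fall between -4.3 kcal/mol and -3.8 kcal/mol; the step told here stands inside that range. To estimate the reaction energy with zero-point energy of a further step of this class, take 4.1 kcal/mol off its electronic reaction energy and allow 0.3 kcal/mol, that range's farthest reach from its median; such a margin covers the correction alone and says nothing of how accurate either reaction energy is. The coarser rule, worked on this step, gives 26.1 kcal/mol where the calculation has 25.9 kcal/mol: 0.2 kcal/mol apart, inside the coarser rule's margin of 1.4 kcal/mol. The class's rule, worked likewise: 29.9 kcal/mol less 4.1 kcal/mol gives 25.8 kcal/mol, 0.1 kcal/mol from the computed 25.9 kcal/mol, inside the class's margin of 0.3 kcal/mol; here the class's rule comes nearer.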